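Where on its path does the saddle point of this step lie, and where does that stand among steps of its own kind: `O=c1o[cH:1][cH:8][cH:4][c:2]1C(F)(F)F.CC(=O)[C:7]#[CH:3]>>CC(=O)[C:7]1=[CH:3][C@H:1]2OC(=O)[C@:2]1(C(F)(F)F)[CH:4]=[CH:8]2`?

Two new bonds have to be made, C2-C7 and C1-C3, and no bond has to be broken. The step drawn here, read from left to right, is a Diels-Alder reaction of a 2-pyrone with an alkyne.

Take the partners one at a time, starting with the pyrone. Its six-membered ring is made of the ring oxygen, the carbonyl carbon, C1, C8, C4 and C2. C1 is bonded to the ring oxygen and carries a hydrogen. C8 and C4 each carry a hydrogen. C2 carries the trifluoromethyl group and stands next to the carbonyl carbon.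

The alkyne is a small molecule with a carbon-carbon triple bond between C7 and C3. C7 carries an acetyl group, and C3 is the terminal carbon with its hydrogen.

Now join them. The new bond C2-C7 links the carbon with the trifluoromethyl group to the carbon with the acetyl group. The new bond C1-C3 links the carbon next to the ring oxygen to the terminal alkyne carbon, the one with the hydrogen.

The remaining bonds of the reacting atoms adjust to this. With the ring drawn in alternating bonds, C2-C4 and C8-C1 are its two carbon-carbon double bonds, and each drops to a single bond. C4-C8 rises to a double bond. The triple bond C7-C3 becomes a double bond, and its acetyl group stays on C7.

The ring oxygen stays bonded to C1 and to the carbonyl carbon, and the product keeps that link. It is a bicycle with C1 and C2 as bridgeheads, joined by three bridges of two atoms each: the ring oxygen with the carbonyl carbon, C8 with C4, and C3 with C7. In the product, C2 carries four carbons: the trifluoromethyl carbon, the carbonyl carbon, C4 and C7. C1 carries the ring oxygen, a hydrogen, C8 and C3.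

A bond's progress is the share made of its change in Wiberg bond order from end to end of the path; the energies, electronic, in the gas phase, at B3LYP-D3(BJ)/def2-SVP, count from the complex of the two partners. 24.3 kcal/mol is the barrier, -26.9 kcal/mol the reaction energy. At the saddle point C2-C7 measures 2.59 Å (bond order 0.21) and C1-C3 measures 1.96 Å (bond order 0.47). 34%: so far, on the mean, the two forming bonds have come at the saddle point; over 157 steps of the class, computed alike, the median is 33%, and the middle eight tenths run from 31% to 35%: this step lies at the upper edge of that span, within a point of its end. Cut in two at their median reaction energy, -31.9 kcal/mol, these steps part so: the more downhill half has its saddle points at a median of 32%, the other half at 34%: in this class the bonds have come less far at the saddle points of the more downhill steps; this step is of the less downhill half. Three classes computed alike, in the order of their median reaction energies, each with that median and with the median of how far the bonds have come at its saddle points: 229 steps of the kind a 1,3-dipolar cycloaddition of a nitrone to an alkyne: -43.2 kcal/mol, 31%; this step's own class, 157 steps: -31.9 kcal/mol, 33%; 73 steps of the kind a selenoxide syn elimination: -6.7 kcal/mol, 46%. Eight of ten or more of the steps of this step's class keep within 2 points of its median; allow for as much on a next step of the class; less far the more downhill that next step is.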